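Let us start with what is drawn on the board. The dipole is `CC(=O)[N-:9][N+:3](C)=[CH2:4]`: N9 carries the formal negative charge and an acetyl group, N3 carries the formal positive charge and a methyl group, and C4 is a bare methylene end. The alkene is `O=[N+]([O-])[CH:5]=[CH2:1]`: the nitro group sits on C5, and C1 is the unsubstituted methylene carbon. In the product `CC(=O)[N:9]1[N:3](C)[CH2:4][C@H:5]([N+](=O)[O-])[CH2:1]1` the bonds C4-C5 and N9-C1 are new bonds, C4-N3 drops to a single bond, and C5-C1 drops to a single bond. A five-membered ring results, with the nitro group on a ring carbon.

What would one say without a computer? The forecaster reasoned that N9 is the nucleophilic end of the dipole, and it thought that the acetyl group takes away only part of that charge. The forecaster judged C1 to be the electrophilic carbon, since negative charge developing on C5 would be taken up by the nitro group. From such a pairing it expected an easy climb. For the reaction energy the forecaster argued that weak pi bonding would be exchanged for sigma bonding, and it expected part of that gain to be given back because it mistakenly took the conjugation of N9 with the acetyl carbonyl to be lost, when in fact N9 loses its formal charge but stays conjugated as an amide nitrogen.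

Now we need a convention: what follows is electronic energy at ωB97M-V/def2-TZVP on geometries from B3LYP-D3(BJ)/def2-SVP in the gas phase wherever nothing else is named, with each barrier counted from the separated molecules. For the exo saddle point we write down a barrier of 4.4 kcal/mol in electronic energy above the separated molecules at ωB97M-V/def2-TZVP//B3LYP-D3(BJ)/def2-SVP in the gas phase. The blind forecast of 10.0 kcal/mol for the barrier in electronic energy above the separated molecules at ωB97M-V/def2-TZVP//B3LYP-D3(BJ)/def2-SVP in the gas phase was 5.6 kcal/mol too high. On the product side we have a reaction energy in electronic energy between the separate, relaxed molecules of the two sides at ωB97M-V/def2-TZVP//B3LYP-D3(BJ)/def2-SVP in the gas phase that comes to -49.1 kcal/mol. As to that number, the blind forecast of -37.0 kcal/mol for the reaction energy in electronic energy between the separate, relaxed molecules of the two sides at ωB97M-V/def2-TZVP//B3LYP-D3(BJ)/def2-SVP in the gas phase was 12.1 kcal/mol too high.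

That is only one way of quoting the climb, so we walk through the kinds of energy. With vibrations in the ground state included we get a barrier of 6.0 kcal/mol in electronic energy with zero-point energy above the separated molecules at ωB97M-V/def2-TZVP//B3LYP-D3(BJ)/def2-SVP in the gas phase. The thermal step gives a barrier of 5.4 kcal/mol in enthalpy above the separated molecules at ωB97M-V/def2-TZVP//B3LYP-D3(BJ)/def2-SVP in the gas phase. Next on the board goes a barrier of 19.1 kcal/mol in free energy (harmonic, 1 atm) above the separated molecules at ωB97M-V/def2-TZVP//B3LYP-D3(BJ)/def2-SVP in the gas phase. The treatment after Grimme lets the entropy of each vibration lie between that of a harmonic oscillator and that of a free rotor, closer to the rotor the softer the vibration, while zero-point energy and enthalpy stay harmonic. Treated that way, the calculation has a barrier of 19.4 kcal/mol in free energy (low modes after Grimme, 1 atm) above the separated molecules at ωB97M-V/def2-TZVP//B3LYP-D3(BJ)/def2-SVP in the gas phase. Changing the standard state leaves us with a barrier of 17.5 kcal/mol in free energy (low modes after Grimme, 1 M) above the separated molecules at ωB97M-V/def2-TZVP//B3LYP-D3(BJ)/def2-SVP in the gas phase.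

Finally, from where do we count? The two partners form a complex on their way in, and from it we find a barrier of 5.6 kcal/mol in electronic energy above the complex of the two partners at ωB97M-V/def2-TZVP//B3LYP-D3(BJ)/def2-SVP in the gas phase. The same zero gives a barrier of 7.8 kcal/mol in free energy (low modes after Grimme, 1 atm) above the complex of the two partners at ωB97M-V/def2-TZVP//B3LYP-D3(BJ)/def2-SVP in the gas phase.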